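`COC[N:4]=[N+:1]=[N-:2].C[C:8](C=O)=[CH2:6]>>COC[N:4]1[N:1]=[N:2][CH2:6][C@:8]1(C)C=O`

`COC[N:4]=[N+:1]=[N-:2].CC(=O)[C:8](C)=[CH2:6]>>COC[N:4]1[N:1]=[N:2][CH2:6][C@:8]1(C)C(C)=O`

The two reactions shown share their class: either one, taken from left to right as drawn, is a 1,3-dipolar cycloaddition of an azide to an alkene.

The formyl member and the acetyl member share their left-hand azide, a methoxymethyl chain ending in the three nitrogens N4, N1 and N2, with a formal plus charge on N1 and a formal minus charge on N2. Beside it on the left of each reaction stands an alkene whose double bond C8-C6 joins a methylene end, C6, to C8, and C8 also carries a methyl group. On the right of each reaction stands one molecule with a ring of five atoms: N4, N1, N2, C6 and C8. The right-hand side has two bonds that the left-hand side lacks: N4-C8 forms and N2-C6 forms. N4-N1 drops to a single bond, C8-C6 drops to a single bond, and the formal charges on N1 and N2 are gone. The one changed group is the carbonyl group on C8. In the formyl member it is a formyl group; in the acetyl member it is an acetyl group, where a methyl group takes the place of the formyl hydrogen. On both sides of each reaction this group sits directly on C8, an atom whose bonds change, and one bond away from C6.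

Reaction energies are ranked with their signs, the more negative being the lower, and not ranked at 1.0 kcal/mol or less apart; neither the kind of energy nor the level changes: each number is an electronic reaction energy at B3LYP-D3(BJ)/def2-SVP; for both members the reaction energy is taken between the separate, relaxed molecules of the two sides, right-hand side less left-hand side; in the solvent model no structure is relaxed again: reactants and products stand as optimised in the gas phase.

The reaction energies in the gas phase are -25.7 kcal/mol (the formyl member) and -27.7 kcal/mol (the acetyl member): the acetyl member is lower in reaction energy by 2.0 kcal/mol.

In a conductor-like polarizable continuum model of toluene the formyl member shows a reaction energy of -26.0 kcal/mol, the acetyl member one of -28.3 kcal/mol, so that the acetyl member lies 2.3 kcal/mol lower.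

On paper, the acetyl member's reaction forwards and the formyl member's backwards add up to an exchange, whose energy is the acetyl member's reaction energy less the formyl member's.

On going from the gas phase to the conductor-like model of toluene the reaction energy of the formyl member shifts by -0.3 kcal/mol, the one of the acetyl member by -0.6 kcal/mol; the difference reads -2.0 kcal/mol in the gas phase and -2.3 kcal/mol in the conductor-like model of toluene and so changes by 0.3 kcal/mol.

In this class, where 837 pairs of 758 reactions are counted, 0.3 kcal/mol is the median size of a difference's change, 0.5 kcal/mol that of a reaction energy's shift; in eight pairs out of ten the change is 0.7 kcal/mol or less; for the 574 pairs that can be ranked in the gas phase, the ranking in the conductor-like model of toluene is the same in 541, reversed in none and too close to call in 33; the pairs counted for the class include this pair.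

For one more pair from the class, take the difference in the conductor-like model of toluene to be its value in the gas phase: within 0.7 kcal/mol of that value eight times out of ten; in 541 of the 574 ranked pairs the lower member stays the same; a difference changes by 0.3 kcal/mol in the median, a reaction energy on its own shifts by 0.5 kcal/mol: more, though not twice as much; the 0.7 kcal/mol reflects how the differences scatter, not how accurate the continuum model is.

The rule, applied to this pair, misses by 0.3 kcal/mol, within the 0.7 kcal/mol allowed; and the acetyl member keeps the lower reaction energy from the gas phase to the conductor-like model of toluene.

How often such an estimate holds was counted on some computed cases of the class; for further cases it may hold less often.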